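`C/[N:4]=[CH:3]/[O:8][c:2]1ccc(-c2ccoc2)cn1`

Student: What happens at the reacting atoms of this step, and how high is its barrier?

Tutor: Let us start with the groups around those atoms, as the drawing has them. On the left, C2 is a carbon of a six-membered ring, with the ring nitrogen as its neighbour, and it carries O8. O8 leads on to C3, which bears one hydrogen and a double bond to N4. N4 carries a methyl group. A furan ring sits on another carbon of the six-membered ring. Here is the step as drawn: `C/[N:4]=[CH:3]/[O:8][c:2]1ccc(-c2ccoc2)cn1>>C[N:4]([CH:3]=[O:8])[c:2]1ccc(-c2ccoc2)cn1`. As drawn, from left to right, this step is a Chapman rearrangement.

On the right, C2 carries N4, and N4 holds three groups: the methyl group, C2 and C3. C3 keeps its hydrogen and has a double bond to O8. Reading the two sides, C2-N4 forms and C2-O8 breaks. Between the same atoms, O8-C3 rises to a double bond and C3-N4 drops to a single bond. The furan ring and the methyl group stand the same on both sides.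

Two things are left for the path to tell: where its transition state lies, and how the two bonds at C2 go relative to each other. Two conventions come in here. Here the level is B3LYP-D3(BJ)/def2-SVP in the gas phase, energies are told in electronic energy and a barrier is measured from the minimum at the reactant end of the path, save where something else is named. By bond order is meant the Wiberg bond order in the IAO basis.

In the calculation, at C2, look at the distances to N4 and O8: the point at 1% of the stretch of the path in which the bonds change has an electronic energy at B3LYP-D3(BJ)/def2-SVP in the gas phase of 18.6 kcal/mol above the minimum at the reactant end of the path, with 2.24 Å for C2-N4 (bond order 0.06), 1.42 Å for C2-O8 (0.91).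

How high does the path climb? The calculation finds a barrier that comes to 38.9 kcal/mol in electronic energy above the minimum at the reactant end of the path at B3LYP-D3(BJ)/def2-SVP in the gas phase. Beside it stands a barrier that comes to 40.4 kcal/mol in electronic energy above the minimum at the reactant end of the path at ωB97M-V/def2-TZVP//B3LYP-D3(BJ)/def2-SVP in the gas phase.

Where does the transition state lie? The transition state is reached at 35% of the stretch of the path in which the bonds change. At the transition state the two forming and breaking bonds stand, on average, at 45% of their change in bond order; under 40% counts as early and over 60% as late, so it is central; the per cent of the stretch measures something else, the place on the way.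

Do C2-N4 and C2-O8 change together, or one after the other? Along the path C2-N4 and C2-O8 change together. Bond by bond, C2-N4 has made half of its change by 38% of the stretch of the path in which the bonds change, and C2-O8 has made half of its change by 38% of that stretch.

Now return to C2, to the same two neighbours, N4 and O8: the point at 99% of the stretch of the path in which the bonds change has an electronic energy at B3LYP-D3(BJ)/def2-SVP in the gas phase of 11.6 kcal/mol below the minimum at the reactant end of the path, with 1.43 Å for C2-N4 (bond order 0.96), 2.53 Å for C2-O8 (0.01). The point at 99% of that stretch is not the path's end: its energy stands 13.5 kcal/mol above the minimum at the product end of the path. The step has a reaction energy that comes to -25.1 kcal/mol in electronic energy between the minima at the two ends of the path at B3LYP-D3(BJ)/def2-SVP in the gas phase.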